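Take the reaction as drawn, and read the groups off it: `Cl[C:5]1=[C:7](c2ccncc2)[C@@H:2]2CC[C@H:6]1[C:1]2=[O:9]>>[O+:9]#[C-:1].Cl[C:5]1=[CH:6]CC[CH:2]=[C:7]1c1ccncc1`. In the reactant, C2 and C6 are joined by three bridges: the carbonyl carbon C1 alone, the pair C5 and C7, and two methylene groups. C1 carries O9. C6 has C5 as its neighbour, and C5 bears the chlorine. C2 has C7 as its neighbour, and C7 bears the pyridine ring. You can see that the two flanks of the carbonyl carbon differ: one side has the chlorine, the other the pyridine ring. The step drawn here, read from left to right, is a cheletropic loss of carbon monoxide from a cyclic ketone to a diene.

What must you track? Two bonds break, C6-C1 and C2-C1, and C1 departs with O9 as carbon monoxide. And the rest of the skeleton? C6-C5 rises to a double bond, C7-C2 rises to a double bond, and C5-C7 drops to a single bond, while the departing C1-O9 rises to a triple bond. The chlorine stays on C5 and the pyridine ring stays on C7. What remains is a ring of six carbons, with the two methylene groups still in it. One molecule goes in, two come out.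

Before you walk the path, two conventions. Keep in mind that unless something else is named, barriers are counted from the minimum at the reactant end of the path and given in electronic energy, in the gas phase, at B3LYP-D3(BJ)/def2-SVP. Keep in mind too that by bond order is meant the Wiberg bond order in the IAO basis.

Walk the path from the reactant end and keep your eye on C6-C1 and C2-C1: 4% into the stretch of the path in which the bonds change, the electronic energy at B3LYP-D3(BJ)/def2-SVP in the gas phase stands at 10.7 kcal/mol above the minimum at the reactant end of the path; C6-C1 is 1.68 Å long (bond order 0.82), C2-C1 is 1.59 Å long (0.88).

Where does the transition state lie? The transition state is reached at 50% of the stretch of the path in which the bonds change. How high is the barrier there? The calculation gives a 35.5 kcal/mol barrier in electronic energy above the minimum at the reactant end of the path at B3LYP-D3(BJ)/def2-SVP in the gas phase. Beside it stands a 37.7 kcal/mol barrier in electronic energy above the minimum at the reactant end of the path at ωB97M-V/def2-TZVP//B3LYP-D3(BJ)/def2-SVP in the gas phase. Is this transition state early, central or late? Early or late is judged here by the bond orders: on average the two breaking bonds have come 57% of their way at the transition state (early under 40%, late over 60%), which makes it central; the place on the way, in per cent of the stretch, is a second measure. The path runs in one stage.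

Then look at C1 again, with its neighbours C6 and C2: 96% into the stretch of the path in which the bonds change, the electronic energy at B3LYP-D3(BJ)/def2-SVP in the gas phase stands at 21.2 kcal/mol above the minimum at the reactant end of the path; C6-C1 is 2.64 Å long (bond order 0.05), C2-C1 is 2.57 Å long (0.06).

From the point at 96% of that stretch the energy has 11.2 kcal/mol yet to fall to the minimum at the product end of the path. The calculation finds a reaction energy of 10.0 kcal/mol in electronic energy between the minima at the two ends of the path at B3LYP-D3(BJ)/def2-SVP in the gas phase.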